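The forecaster's first thought on seeing the two structures was that the new bonds would form very unequally, with one closing well behind the other. As drawn, from left to right, this step is a [2+2] cycloaddition of two ketenes to a cyclobutane-1,3-dione. Partner A is `CC[CH:5]=[C:2]=O`, which bears C2 and C5, and partner B is `CO[CH:8]=[C:6]=O`, which bears C6 and C8. Partner A has C5 doubly bonded to C2 and C2 doubly bonded to its oxygen, and the ethyl group stands on C5. Partner B has C8 doubly bonded to C6 and C6 doubly bonded to its oxygen, and the methoxy group stands on C8. The bonds that form are C5-C6 and C2-C8, while C5-C2 and C8-C6 each drop to a single bond. Around the ring of the drawn product the atoms run C5, C2, C8, C6, and C2 and C6 are the two ketone carbons.

The forecaster reasoned that the terminal carbon of one partner would attack the electrophilic central carbon of the other. It argued, mistakenly, that the methoxy group would make C8 electron rich; such a group pushes π density toward the far carbon of the double bond and withdraws inductively from the carbon that bears it. From that premise the forecaster concluded that the natural first contact would be C8 reaching toward C2. The forecaster expected C2-C8 to be the more advanced bond at the transition state. The forecaster expected C5-C6 to lag far behind, because on the same premise it judged the two carbons of that bond less polarized in the productive sense. The forecaster reasoned that one bond would be fairly well formed at the saddle point. It pictured the two skeletons as already twisted toward the arrangement of the product. The forecaster concluded that the transition state would be central. The forecaster argued that the methoxy group should lower the barrier somewhat. It expected the loss of translational and rotational entropy to raise the free-energy cost from a weakly bound complex.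

The calculation can now speak, and geometry comes before energy. The optimised structure of the saddle point has C5-C6 measuring 1.92 Å at the transition state; the forecast of 2.70 Å for C5-C6 came out 0.78 Å too long. The path ends with C5-C6 measuring 1.54 Å at the product end of the path. The second new bond is the next thing to look at. The same saddle point has C2-C8 measuring 2.85 Å at the transition state. The forecast of 2.05 Å for C2-C8 came out 0.80 Å too short. At the close of the path stands C2-C8 measuring 1.56 Å at the product end of the path.

What remains of the geometry can wait while the energy of the step is taken up. Barriers are counted from the complex of the two partners; unless something else is named they are given in free energy (low modes after Grimme, 1 atm), in the gas phase, at B3LYP-D3(BJ)/def2-SVP. The frontier orbitals of the two partners give a starting point. Partner A has the HOMO of partner A at -6.3 eV and the LUMO of partner A at -1.0 eV, and partner B has the HOMO of partner B at -6.2 eV and the LUMO of partner B at -1.6 eV. Of the two possible pairings, the gap from the HOMO of partner B to the LUMO of partner A, 5.2 eV, is larger than the gap from the HOMO of partner A to the LUMO of partner B, 4.7 eV. Reaching the saddle point costs each partner a change of shape. Set side by side, the electronic distortion energy of partner B at B3LYP-D3(BJ)/def2-SVP in the gas phase, 17.4 kcal/mol, is larger than that of partner A, 5.5 kcal/mol. Against this stands an electronic interaction energy of -18.2 kcal/mol between the two distorted partners at the transition state at B3LYP-D3(BJ)/def2-SVP in the gas phase. Over the whole path the computed value is a reaction energy of -24.8 kcal/mol in free energy (low modes after Grimme, 1 atm) between the minima at the two ends of the path at B3LYP-D3(BJ)/def2-SVP in the gas phase. The climb from the complex comes to a barrier of 12.3 kcal/mol in free energy (low modes after Grimme, 1 atm) above the complex of the two partners at B3LYP-D3(BJ)/def2-SVP in the gas phase; the blind forecast of 22.0 kcal/mol for the barrier in free energy (low modes after Grimme, 1 atm) above the complex of the two partners at B3LYP-D3(BJ)/def2-SVP in the gas phase came out 9.7 kcal/mol too high.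

The look of the transition state is the remaining question. The bond orders are of Wiberg's kind, in the IAO basis and the charges are IAO charges. The two forming bonds stand at a C5-C6 bond order of 0.45 at the transition state and a C2-C8 bond order of 0.06. Beside them the two bonds of the ketene units stand at a C5-C2 bond order of 1.38 and a C8-C6 bond order of 1.53. Along the path the bonds change in one stage, and along the path C2-C8 lags behind C5-C6. Expressed as progress, C5-C6 has made 48% of its change in bond order at the transition state, and C2-C8 has made 7% of its change in bond order. The saddle point carries a synchronicity of 0.24 at the transition state. The two forming bonds have made 28% of their change in bond order on average at the transition state. The blind forecast that the transition state would be central does not hold: the saddle point is early.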